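Start with what sits on the reacting carbons. In the diene `[CH2:1]=[CH:5]/[CH:4]=[CH:6]/SC` a methylthio group is attached to C6, one end of the four-carbon chain, and C1 at the other end is a plain methylene. In the partner `[CH2:7]=[CH:2]C(N)=O` the primary amide group hangs on C2, and C7 is the unsubstituted methylene end. The new bonds C1-C7 and C6-C2 form, so a six-membered ring closes and the sulfur-bearing carbon ends up next to the amide-bearing carbon, as drawn in `CS[C@H:6]1[CH:4]=[CH:5][CH2:1][CH2:7][C@@H:2]1C(N)=O`. In the diene, C1-C5 and C4-C6 each drop to a single bond, C5-C4 rises to a double bond, and C7-C2 drops to a single bond. The saddle point located for this step is the exo one, with a ring of six reacting atoms.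

The forecaster reasoned that the methylthio group would feed electron density into the diene, and it reasoned that the amide group would pull density out of the alkene. It expected this pairing to bring the barrier below that of an unsubstituted diene with a plain alkene. The exo arrangement was expected to cost a small amount on top. For the reaction energy, the forecaster argued that trading two pi bonds for two sigma bonds should release a large amount of energy. It thought that the release would be trimmed by the two neighbouring ring substituents and by the lost conjugation of sulfur with the diene.

A word on conventions comes next: what follows is electronic energy at ωB97M-V/def2-TZVP on geometries from B3LYP-D3(BJ)/def2-SVP in the gas phase wherever nothing else is named, with each barrier counted from the separated molecules. For the climb to the saddle point the calculation gives a barrier in electronic energy above the separated molecules at ωB97M-V/def2-TZVP//B3LYP-D3(BJ)/def2-SVP in the gas phase that comes to 14.3 kcal/mol. On that height, the blind forecast of 16.5 kcal/mol for the barrier in electronic energy above the separated molecules at ωB97M-V/def2-TZVP//B3LYP-D3(BJ)/def2-SVP in the gas phase lies 2.2 kcal/mol over the calculated value. The ring closure itself comes out with a reaction energy in electronic energy between the separate, relaxed molecules of the two sides at ωB97M-V/def2-TZVP//B3LYP-D3(BJ)/def2-SVP in the gas phase that comes to -46.5 kcal/mol. The blind forecast of -38.0 kcal/mol for the reaction energy in electronic energy between the separate, relaxed molecules of the two sides at ωB97M-V/def2-TZVP//B3LYP-D3(BJ)/def2-SVP in the gas phase lies 8.5 kcal/mol over the calculated value.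

That barrier is one of several ways to quote the same saddle point. The two partners can settle into a complex on the way, and starting the count there the computed result is a barrier in electronic energy above the complex of the two partners at ωB97M-V/def2-TZVP//B3LYP-D3(BJ)/def2-SVP in the gas phase that comes to 18.8 kcal/mol. At the level of the geometries, counted from the complex of the two partners the barrier in electronic energy at B3LYP-D3(BJ)/def2-SVP in the gas phase is 6.9 kcal/mol higher than counted from the separated molecules. One caution: in a basis of this size each partner borrows the other's basis functions once the two are close, which lowers the complex and the transition state by a few kcal/mol against the separated molecules (basis-set superposition).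

The other thing that can be varied is the method applied to the fixed structures: keeping the structures of the saddle point and of the minima on both sides as B3LYP-D3(BJ)/def2-SVP gave them, the barrier in electronic energy above the separated molecules in the gas phase is 6.6 kcal/mol at B3LYP-D3(BJ)/def2-SVP, 17.8 kcal/mol at B3LYP/6-31G(d), 13.0 kcal/mol at M06-2X/def2-TZVP, 4.8 kcal/mol at PBE0-D3(BJ)/def2-SVP and 14.3 kcal/mol at ωB97M-V/def2-TZVP. Taking the shifts one at a time, in electronic energy in the gas phase, the change from B3LYP-D3(BJ)/def2-SVP to B3LYP/6-31G(d)//B3LYP-D3(BJ)/def2-SVP raises the barrier, counted from the separated molecules, by 11.2 kcal/mol. Next, in electronic energy in the gas phase, the change from B3LYP-D3(BJ)/def2-SVP to M06-2X/def2-TZVP//B3LYP-D3(BJ)/def2-SVP raises the barrier, counted from the separated molecules, by 6.4 kcal/mol. Finally, in electronic energy in the gas phase, the change from B3LYP-D3(BJ)/def2-SVP to PBE0-D3(BJ)/def2-SVP//B3LYP-D3(BJ)/def2-SVP lowers the barrier, counted from the separated molecules, by 1.8 kcal/mol.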